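In `Fc1ccccc1[C:9]#[N+:5][O-:8]`, C9 carries a phenyl ring with a fluorine ortho to the point of attachment, and C9 is triply bonded to N5. N5 bears a formal positive charge and is bonded to O8, which bears a formal negative charge. In `CCO[C:1]#[CH:7]`, C1 carries the ethoxy group through its oxygen and is triply bonded to C7, and C7 is the terminal carbon with its one hydrogen. The fluorine sits on the phenyl ring and is bonded to none of the reacting atoms. The product is drawn as `CCO[c:1]1[o:8][n:5][c:9](-c2ccccc2F)[cH:7]1`. The step drawn here, read from left to right, is a 1,3-dipolar cycloaddition of a nitrile oxide to an alkyne. Reading the labels round the product's ring gives O8, N5, C9, C7, C1 and back to O8, a ring of five atoms with no formal charges left. Two bonds form, C9-C7 and O8-C1, and none is drawn as breaking. The drawing fixes the orientation: C9, the carbon with the aryl ring, joins C7, the carbon with the hydrogen, while O8 joins C1, the carbon with the ethoxy group. The ethoxy group thus ends up on the ring carbon next to O8, and the aryl ring on the ring carbon next to N5. What the drawing leaves open is how the change runs along the path, and how high the climb is.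

Bond orders are Wiberg bond orders in the IAO basis. For the energies, the level is B3LYP-D3(BJ)/def2-SVP in the gas phase, the energies are given in electronic energy and a barrier is counted from the complex of the two partners, unless something else is named. Where does the transition state lie? The transition state lies at 17% of the stretch of the path in which the bonds change. How far have the two forming bonds come in bond order there? The two forming bonds have made 17% of their change in bond order at the transition state, on average: by that measure (under 40% early, over 60% late) it is early; where it lies on the way, in per cent of the stretch, is another measure. The atoms to look at in that structure are C9 and C7 on one side and O8 and C1 on the other. At 17% of the stretch of the path in which the bonds change, the electronic energy at B3LYP-D3(BJ)/def2-SVP in the gas phase is 15.0 kcal/mol above the complex of the two partners, with C9-C7 at 2.15 Å (bond order 0.29), O8-C1 at 2.69 Å (0.13). The calculation gives the step a barrier of 15.0 kcal/mol above the complex of the two partners, in electronic energy at B3LYP-D3(BJ)/def2-SVP in the gas phase. Beside it stands a barrier of 18.5 kcal/mol above the complex of the two partners, in electronic energy at ωB97M-V/def2-TZVP//B3LYP-D3(BJ)/def2-SVP in the gas phase.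

Do C9-C7 and O8-C1 change together or one after the other? Along the path O8-C1 lags behind C9-C7. Along the path the bonds change in one stage. For each new bond alone, C9-C7 is half changed at 33% of the stretch of the path in which the bonds change, and O8-C1 is half changed at 64% of that stretch. Attention then returns to C9-C7 and O8-C1: at 51% of the stretch of the path in which the bonds change, the electronic energy at B3LYP-D3(BJ)/def2-SVP in the gas phase is 9.7 kcal/mol below the complex of the two partners, with C9-C7 at 1.60 Å (bond order 0.94), O8-C1 at 2.32 Å (0.43). The point at 51% of that stretch is not the path's end: its energy stands 70.6 kcal/mol above the minimum at the product end of the path. The step has a reaction energy of -80.3 kcal/mol between the minima at the two ends of the path, in electronic energy at B3LYP-D3(BJ)/def2-SVP in the gas phase.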